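What has to happen in `O=C[C:8](=O)[C:4]#[N:6]>>O=C[C:8](=O)[N+:6]#[C-:4]`, how high is its barrier, and how much does that barrier depend on the kind of calculation behind it?

C8-N6 has to be made and C8-C4 has to be broken. What changes in this step is this: a carbon-nitrogen bond forms and a carbon-carbon bond breaks; the class of this step holds steps that start from one molecule, taken from two public data sets and computed anew, that share one pattern of such changes with it. Of a structure only the changing bonds, and which of them have an atom in common, decide on membership; 10 non-hydrogen atoms is the largest member's size.

Take the reactant from one end to the other. It is a chain of three carbons. At one end stands a formyl group, with its hydrogen on the carbonyl carbon. That formyl carbon is bonded to C8, a ketone carbon with a doubly bonded oxygen of its own and no hydrogen. The third neighbour of C8 is C4, the carbon of the cyano group, and C4 is triply bonded to N6, the end of the chain. The two atoms of the cyano group trade places on C8: C4 holds C8 in the reactant, and N6 holds it in the product. At the saddle point, C8, C4 and N6 form a ring of three atoms. The product, `[C-:4]#[N+:6][C:8](=O)C=O`, is an isocyanide: N6 is bonded to both C8 and C4 and bears a positive formal charge, while C4, with N6 as its one neighbour, bears a negative formal charge.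

Geometries from B3LYP-D3(BJ)/def2-SVP; on them electronic energies in the gas phase, barriers from the minimum at the reactant end of the path. The barrier of this step: 43.2 kcal/mol at M06-2X/def2-TZVP; 42.9 kcal/mol at ωB97M-V/def2-TZVP; the move, -0.3 kcal/mol. That move has a median of -0.6 kcal/mol in its class (297 steps computed alike) and runs from -1.4 kcal/mol to +2.3 kcal/mol in eight of ten: this step lies inside that span. A median move of -0.6 kcal/mol is less than the scatter around it: the allowance counts for more than the median; what carries over to a next step computed alike is the barrier at M06-2X/def2-TZVP plus the class's median, with an allowance of 2.9 kcal/mol, as an estimate of the barrier at ωB97M-V/def2-TZVP: eight of ten or more of the counted steps lay inside. Left as it stands, this step's 43.2 kcal/mol at M06-2X/def2-TZVP lies 0.3 kcal/mol from its barrier at ωB97M-V/def2-TZVP; the class's median added gives a sum of 42.6 kcal/mol, 0.3 kcal/mol away: within the allowance. This step belongs to the 297 steps counted.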